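An aldehyde group sits on the ring carbon next to both reacting heavy atoms in the epoxide of this reaction: `O=C[C@@H]1[O:3][CH2:1]1>>[H][H].O=C[C@@H]1[O+:3]=[C-:1]1`. Steps of two public data sets, computed anew, with the same pattern of forming, breaking and order-changing bonds between the same elements make up its class.

Which atoms take part? Four are named here. C1 is the methylene carbon of the three-membered ring and bears the two hydrogens H1a and H1b, with no other substituent. O3 is the ring oxygen and has only its two ring bonds. The third ring atom carries no label: it is bonded to C1 and to O3, and it bears one hydrogen and the aldehyde group. That carbon keeps its hydrogen, and the aldehyde group keeps its carbon-oxygen double bond, as drawn on both sides.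

Which bonds change? C1-H1a breaks and C1-H1b breaks, both at one carbon. H1a-H1b forms. C1-O3 rises to a double bond. Both departing hydrogens start on C1, and the one reactant gives two products: a molecule of dihydrogen, `[H][H]`, and a ring compound, `O=C[C@H]1[C-]=[O+]1`.

What is new in the ring compound? C1 now bears a formal negative charge and has both hydrogens gone, and O3 bears a formal positive charge. The two charges sit on neighbouring atoms and cancel, and the product as drawn is neutral overall. The three-membered ring of the reactant stays closed, with its double bond between the two labelled ring atoms.

What shape does the saddle point have? Three of the four named atoms form a ring there, and a bond that changes lies outside that ring.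

Geometries from B3LYP-D3(BJ)/def2-SVP; on them electronic energies in the gas phase, barriers from the minimum at the reactant end of the path. This step's barrier is 95.4 kcal/mol at M06-2X/def2-TZVP and 92.4 kcal/mol at ωB97M-V/def2-TZVP: it moves by -3.0 kcal/mol. Among the 75 steps of its class computed alike the median move is -2.8 kcal/mol; between -3.0 kcal/mol and -2.5 kcal/mol lie eight of ten: this step lies at the lower edge of that span. What to allow for on a next step of this class computed alike: 0.3 kcal/mol around the barrier at M06-2X/def2-TZVP with the class's median added, as in eight of ten or more of these steps. For this step the sum is 92.6 kcal/mol and the barrier at ωB97M-V/def2-TZVP 92.4 kcal/mol: 0.2 kcal/mol apart, within the allowance; taken as it is, the barrier at M06-2X/def2-TZVP misses that at ωB97M-V/def2-TZVP by 3.0 kcal/mol; this step is one of the 75 steps counted.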